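Bonds to make and break in `c1ccc([C:1]2=[CH:7][C@@H:8]3CC[C@H:9]2[C:6]3=[O:4])cc1>>[O+:4]#[C-:6].c1ccc([C:1]2=[CH:9]CC[CH:8]=[CH:7]2)cc1`: C8-C6 and C9-C6 break, C8-C7 and C1-C9 each rise to a double bond, and C7-C1 drops to a single bond. As drawn, from left to right, this step is a cheletropic loss of carbon monoxide from a cyclic ketone to a diene.

Nothing on my list joins two atoms that start out unbonded, which is worth keeping in mind: two bonds break and the remaining changes are changes of bond order between neighbours. C6-O4 belongs on the list as well, drawn double in the ketone and triple in carbon monoxide.

Now the reactant, atom by atom. It is a bicyclic ketone with C8 and C9 as its two bridgeheads, and three bridges run between them. One bridge is the carbonyl carbon C6 by itself, with O4 on it. The second is the double bond C7-C1. The third is a pair of methylene groups. Tracing the drawing gives a six-membered ring through C1, C7, C8, the two methylene carbons and C9, plus two five-membered rings, each of which contains C6.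

What sits on these atoms? C1 carries the phenyl group, the one substituent on the bicyclic skeleton. C7 carries one hydrogen. C8 and C9 each carry one hydrogen and each have a methylene neighbour. The two bridgeheads differ in their other neighbour: C9 is bonded directly to C1, the carbon with the phenyl group, whereas C8 is bonded to C7, which has a hydrogen. The two breaking bonds are therefore different bonds in the drawing, with the phenyl group one atom away from C9 and two atoms away from C8.

Now the products. C6 starts bonded to C8, C9 and O4 and ends bonded to O4 alone, in carbon monoxide, drawn with a formal plus on O4 and a formal minus on C6. The six-membered ring stays, with all its atoms. Its two double bonds now lie at C8-C7 and C1-C9, linked through C7-C1, which places the phenyl group on an inner carbon of the diene, with C8 and C9 as the diene's two ends. The two methylene groups stand between C8 and C9 on both sides of the arrow.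

At B3LYP-D3(BJ)/def2-SVP in the gas phase: electronic energies, counted from the minimum at the reactant end of the path; a bond's progress is the share made of its change in Wiberg bond order between the path's two ends. The step has a barrier of 34.9 kcal/mol and a reaction energy of +8.7 kcal/mol. The saddle point has C8-C6 at 2.18 Å (bond order 0.35) and C9-C6 at 2.03 Å (bond order 0.44). There the two breaking bonds have come 57% of their way on the mean; in its class, 333 steps computed alike, the median is 58% and eight of ten lie between 56% and 60%: this step lies at the lower edge of that span, within a point of its end. Halved at the median of their reaction energies, +28.4 kcal/mol, these steps show a median of 57% at the saddle points of the less uphill half and of 58% in the other half: within a point of each other: in this class the two halves do not part; this step is of the less uphill half. Three classes computed alike, in the order of their median reaction energies, each with that median and with the median of how far the bonds have come at its saddle points: 145 steps of the kind a 1,3-dipolar cycloaddition of an azide to an alkyne: -66.6 kcal/mol, 22%; 165 steps of the kind a hetero-Diels-Alder reaction of a heterodiene with an alkene: -29.0 kcal/mol, 35%; this step's own class, 333 steps: +28.4 kcal/mol, 58%. Eight of ten or more of the steps of this step's class keep within 2 points of its median; allow for as much on a next step of the class.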